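Which bonds change in this step, and how far does its barrier depend on the kind of calculation?

Start with the groups on the reacting atoms, as drawn: `CC(=O)[N-:6][N+:3](C)=[CH2:8].CCOC[C:5]#[CH:4]>>CCOC[C:5]1=[CH:4][CH2:8][N:3](C)[N:6]1C(C)=O`. As drawn, from left to right, this step is a 1,3-dipolar cycloaddition of an azomethine imine to an alkyne. In the azomethine imine `[CH2:8]=[N+:3](C)[N-:6]C(C)=O`, N6 carries the formal negative charge and an acetyl group. N3 carries the formal positive charge and a methyl group, and it is double-bonded to C8, a methylene end with two hydrogens. The alkyne `[CH:4]#[C:5]COCC` is terminal: C4 bears one hydrogen, and C5 bears the ethoxymethyl group. Two bonds form: C8-C4 joins the methylene end to the terminal alkyne carbon, and N6-C5 joins the acetyl-bearing nitrogen to the substituted alkyne carbon. C8-N3 drops to a single bond, and C4-C5 drops to a double bond. The product `CCOCC1=CCN(C)N1C(C)=O` is neutral, with a new five-membered ring that contains both nitrogens and the carbon-carbon double bond.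

On geometries from B3LYP-D3(BJ)/def2-SVP throughout: electronic energies in the gas phase, with barriers from the separated molecules. From B3LYP-D3(BJ)/def2-SVP to B3LYP-D3(BJ)/def2-TZVP this step's barrier goes from 6.5 kcal/mol to 9.9 kcal/mol: by +3.4 kcal/mol. The moves of 392 steps computed alike in its class have the median +4.2 kcal/mol; eight of ten of those steps lie between +3.2 kcal/mol and +5.2 kcal/mol: this step lies inside that span. The B3LYP-D3(BJ)/def2-TZVP barrier of a next step computed alike is estimated from its B3LYP-D3(BJ)/def2-SVP barrier by adding the class's median, and 1.0 kcal/mol is the allowance: the sum lay that near in eight of ten or more of the steps counted. With no median added, this step's two barriers, 6.5 kcal/mol and 9.9 kcal/mol, are 3.4 kcal/mol apart; with the median added the sum reads 10.7 kcal/mol and misses by 0.8 kcal/mol: within the allowance. The 392 steps counted include this step.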